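The ethoxycarbonyl member: `CCOC(=O)C[C:4]1([F:5])[N:6]=[N:2]1>>CCOC(=O)C[C:4][F:5].[N:6]#[N:2]`

The cyano member: `N#CC[C:4]1([F:5])[N:6]=[N:2]1>>N#CC[C:4][F:5].[N:6]#[N:2]`

Taken from left to right as drawn, each of the two reactions is a loss of dinitrogen from a diazirine to a carbene.

A single group is swapped between the two structures: the ethoxycarbonyl member carries an ethoxycarbonyl group where the cyano member carries a cyano group. On the left-hand side of each reaction stands one molecule with a three-membered ring. The ring atoms are the carbon C4 and the two nitrogens N6 and N2. Outside the ring, C4 bears the fluorine F5 and a methylene carbon. On the right-hand side stand two separate molecules: the carbene, in which C4 is bonded to F5 and the methylene carbon and to nothing else, and dinitrogen, made of N6 and N2. The same bonds change in both members. C4-N6 breaks and C4-N2 breaks, so the ring is gone. N6-N2 rises from a double bond to a triple bond. The right-hand side has no bond between atoms that stand unbonded on the left. The changed group stands on the methylene carbon, which is bonded to C4, so the group is one atom removed from C4 and sits on no atom whose bonds change. Its place is the same on both sides.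

The same structures, those optimised at B3LYP-D3(BJ)/def2-SVP, are used at both levels; gas phase and electronic energy are common to the four reaction energies; lower means more negative or less positive, and a lower member is named only where the two differ by more than 1.0 kcal/mol; either member's reaction energy is a difference between the separate, relaxed molecules of the two sides: right-hand side less left-hand side.

Taken at M06-2X/def2-TZVP, the reaction energy is 10.1 kcal/mol in the ethoxycarbonyl member's case and 8.9 kcal/mol in the cyano member's; the cyano member's reaction energy is the lower of the two, by 1.2 kcal/mol.

The ethoxycarbonyl member has a reaction energy of 7.3 kcal/mol at ωB97M-V/def2-TZVP, the cyano member one of 5.9 kcal/mol; the two differ by 1.4 kcal/mol, with the cyano member the lower.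

The cyano member's reaction energy less the ethoxycarbonyl member's equals the energy of an exchange on paper, in which the cyano member's reaction runs forwards and the ethoxycarbonyl member's backwards.

The ethoxycarbonyl member's reaction energy shifts by -2.8 kcal/mol between M06-2X/def2-TZVP and ωB97M-V/def2-TZVP; the cyano member's shifts by -3.0 kcal/mol; the difference was -1.2 kcal/mol and becomes -1.4 kcal/mol: a change of 0.2 kcal/mol.

For this class the count runs over 102 pairs, which draw on 78 reactions: 0.2 kcal/mol is the median size of a difference's change, 2.8 kcal/mol that of a reaction energy's shift; in eight pairs out of ten the change is 0.5 kcal/mol or less; a lower member is named at M06-2X/def2-TZVP in 58 pairs; at ωB97M-V/def2-TZVP that member stays lower in 57, gives way in none, and the call is too close in 1; this pair was itself counted for the class.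

On a further pair from this class, carry the difference at M06-2X/def2-TZVP over unchanged; eight times out of ten the difference at ωB97M-V/def2-TZVP lies within 0.5 kcal/mol of that; the lower member stays the lower in 57 of 58 pairs that can be ranked; one reaction energy alone shifts by 2.8 kcal/mol in the median, at least double the 0.2 kcal/mol of a difference; the counts compare one setting with the other and give no verdict on either level.

This pair: a change of 0.2 kcal/mol in the difference, within the 0.5 kcal/mol that covers eight pairs in ten; the cyano member stays the lower member, at M06-2X/def2-TZVP and at ωB97M-V/def2-TZVP.

How often such an estimate holds was counted on some computed cases of the class; for further cases it may hold less often.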